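What changes at the reacting atoms of the step `O=[S@:1]1[CH2:4][C:5](c2ccccc2F)=[CH:9][CH2:2][O:8]1>>O=[S:1]=[O:8].Fc1ccccc1[C:5](=[CH2:4])[CH:9]=[CH2:2]`, and where does this step stand in its class? In the reactant `O=[S@:1]1[CH2:4][C:5](c2ccccc2F)=[CH:9][CH2:2][O:8]1`, C4 and C2 are both methylene carbons. C4 lies between S1 and the alkene carbon C5, which bears a fluorophenyl group, with the fluorine on the aryl carbon ortho to the one bound to C5. C2 lies between O8 and the alkene carbon C9, which bears one hydrogen. S1 carries a further oxygen atom, doubly bonded and outside the ring, and is a stereocentre as drawn. As drawn, from left to right, this step is a retro-hetero-Diels-Alder loss of sulfur dioxide from a sultine to a diene. A single bond from O8 to S1 closes these atoms into a six-membered ring, and C5-C9 is its one carbon-carbon double bond. Two molecules stand on the product side. One is sulfur dioxide, `O=[S:1]=[O:8]`, in which S1 holds O8 and the second oxygen atom, each by a double bond. The other is the diene `[CH2:2]=[CH:9][C:5](=[CH2:4])c1ccccc1F`, whose chain runs C4, C5, C9, C2. Two bonds break: C4-S1 and C2-O8. No bond forms between atoms that were apart in the reactant. C4-C5 rises to a double bond, and C9-C2 rises to a double bond. C5-C9 drops to a single bond, and O8-S1 rises to a double bond. The comparison is of electronic energies in the gas phase; each reaction energy is taken between the separate, relaxed molecules of the two sides; both levels are run on one set of geometries, from B3LYP-D3(BJ)/def2-SVP. The reaction energy of this step is 11.2 kcal/mol at B3LYP/def2-SVP, 17.2 kcal/mol at B3LYP-D3(BJ)/def2-SVP: a shift of +6.0 kcal/mol. In this class, with 326 steps counted, shifts run from +6.0 kcal/mol to +8.9 kcal/mol in eight cases of ten, with a median of +7.7 kcal/mol; this step, one of those counted, lies at the lower end of that span. With a further step of this class in hand, its reaction energy at B3LYP/def2-SVP plus 7.7 kcal/mol stands for the one at B3LYP-D3(BJ)/def2-SVP, usually to within 1.7 kcal/mol, that span's farthest reach from its median; it is the shift's spread that the margin measures: how near either level comes to the true value is another matter. On this step: 11.2 kcal/mol plus 7.7 kcal/mol gives 18.9 kcal/mol, against 17.2 kcal/mol at B3LYP-D3(BJ)/def2-SVP; the two values lie 1.7 kcal/mol apart, inside the margin.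

How often such an estimate holds was counted on some computed cases of the class; for further cases it may hold less often.

The def2-SVP basis is too small for the bonds of oxidised sulfur. This step's reaction energy is better taken from ωB97M-V/def2-TZVP, which on the same geometries gives +10.6 kcal/mol.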